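`CC(=O)[N-:8][N+:9](C)=[CH2:4].c1csc([C:3]#[CH:5])c1`

What does exchanging the methyl group on C3 for a 2-thienyl group do to the barrier and the transition state of this cycloaddition?

Read off the structures, `[CH2:4]=[N+:9](C)[N-:8]C(C)=O` is common to both members: an acetyl group sits on N8, a methyl group sits on N9, and C4 is a bare methylene end. The other partner is the terminal alkyne `[CH:5]#[C:3]c1cccs1` in the 2-thienyl member and `[CH:5]#[C:3]C` in the methyl member. In each alkyne C5 carries hydrogen and C3 carries the group that varies. C4-C5 and N8-C3 are the new bonds, C4-N9 drops to a single bond, C3-C5 drops from a triple to a double bond, and a ring of five atoms closes. The varied group therefore stands directly on an atom that takes up a new bond, and next to C5, the other alkyne carbon.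

From these structures the forecaster reasoned that C4-C5 would run ahead of N8-C3 and leave partial radical or anionic character on C3. It reasoned that a thienyl ring conjugated with the alkyne would spread such character over its pi system and bring the alkyne's frontier orbitals closer to those of the partner. The forecaster judged that a methyl group would offer only a weak effect of this kind. It reasoned that the ring could rotate away from the approaching partner and that its size would not overturn this advantage. The forecaster expected the 2-thienyl member to have the lower barrier, and it guessed the size of the gap between the two.

Energies are given in electronic energy at ωB97M-V/def2-TZVP//B3LYP-D3(BJ)/def2-SVP in the gas phase, unless something else is named, and a barrier is counted from the separated molecules. The blind forecast that the 2-thienyl member would have the lower barrier holds: the barrier in electronic energy above the separated molecules at ωB97M-V/def2-TZVP//B3LYP-D3(BJ)/def2-SVP in the gas phase for the 2-thienyl member, 12.4 kcal/mol, is lower than that for the methyl member, 14.0 kcal/mol. As for the size of the gap, the blind forecast of 3.0 kcal/mol for the gap by which the 2-thienyl member would lie below the other, both barriers taken in electronic energy above the separated molecules at ωB97M-V/def2-TZVP//B3LYP-D3(BJ)/def2-SVP in the gas phase, came out 1.4 kcal/mol too large, which counts as a hit. From the methyl member to the 2-thienyl member, the barrier in electronic energy above the separated molecules at ωB97M-V/def2-TZVP//B3LYP-D3(BJ)/def2-SVP in the gas phase of the 2-thienyl member lies 1.6 kcal/mol below that of the methyl member.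

Now the transition states of the two members, taken at the atoms around C3. Bond orders are Wiberg bond orders in the IAO basis and charges are IAO charges, at B3LYP-D3(BJ)/def2-SVP. The group stands on C3. The bond to ask about is N8-C3, with C4-C5 beside it at the neighbouring atom. For the place on the path, the transition state is early in both members. Across the two members, the two members are about the same in the mean share of their change in bond order that the two forming bonds have made, the charge on C4 and the charge on N8, all at the transition state. Within the 2-thienyl member, at the transition state of the 2-thienyl member, C4-C5 is further along than N8-C3. On how evenly the two new bonds change, the synchronicity at the transition state of the methyl member, 0.73, is larger than that at the transition state of the 2-thienyl member, 0.57.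

Turning to charge at the atom that bears the group, the charge on C3 at the transition state of the 2-thienyl member, 0.00 e, is more negative than that at the transition state of the methyl member, 0.03 e. At its neighbour in the alkyne, the charge on C5 at the transition state of the methyl member, -0.27 e, is more negative than that at the transition state of the 2-thienyl member, -0.23 e.

The step ends in the ring, `CC(=O)N1C(c2cccs2)=CCN1C` for the 2-thienyl member and `CC(=O)N1C(C)=CCN1C` for the methyl member, and the reaction energy in electronic energy between the separate, relaxed molecules of the two sides at ωB97M-V/def2-TZVP//B3LYP-D3(BJ)/def2-SVP in the gas phase for the methyl member, -62.7 kcal/mol, is lower than that for the 2-thienyl member, -61.3 kcal/mol. For comparison, the barrier in electronic energy above the separated molecules at B3LYP-D3(BJ)/def2-SVP in the gas phase for the 2-thienyl member, 5.5 kcal/mol, is lower than that for the methyl member, 8.8 kcal/mol.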